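Both paths start from the same pair of molecules: `C/[N:6]=[N+:8](\C)[N-:9]C(=O)C(F)F`, an open chain of three nitrogen atoms, and `N#CC[C:4]#[CH:3]`, a terminal alkyne. In the chain, N8 carries a methyl group and the formal positive charge. N6 carries the second methyl group and is doubly bonded to N8. N9 carries the formal negative charge and the difluoroacetyl group. In the alkyne, C3 bears the terminal hydrogen, and C4 bears the methylene group that links it to the cyano group. The two ends of the chain, N6 and N9, must each bond to one alkyne carbon, and a ring of five atoms closes, made up of the three nitrogens and the two carbons. In either product, C3-C4 drops to a double bond and N6-N8 drops to a single bond.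

The fork lies in which chain end meets which carbon. Path 1 is `C/[N:6]=[N+:8](\C)[N-:9]C(=O)C(F)F.N#CC[C:4]#[CH:3]>>C[N:6]1[N:8](C)[N:9](C(=O)C(F)F)[C:4](CC#N)=[CH:3]1`: N6-C3 forms, N9-C4 forms, and the methylene group ends up on the ring carbon bonded to the acylated nitrogen. Path 2 is `C/[N:6]=[N+:8](\C)[N-:9]C(=O)C(F)F.N#CC[C:4]#[CH:3]>>C[N:6]1[N:8](C)[N:9](C(=O)C(F)F)[CH:3]=[C:4]1CC#N`: N6-C4 forms, N9-C3 forms, and the same group ends up on the ring carbon bonded to the methylated nitrogen N6. Three questions are open. How far have the new bonds come at each transition state? How high is each barrier? What sets the two transition states apart?

At each transition state, the reacting atoms form a ring of five atoms. For the electronic picture, the charges are IAO charges and the bond orders are of Wiberg's kind, in the IAO basis, at B3LYP-D3(BJ)/def2-SVP. N6-C3 has covered 33% of the way to its product bond order at the transition state of path 1, and N9-C4 has covered 28% of the way to its product bond order. Does one of these two bonds stand out? N6-C3 and N9-C4 are about equally far along at the transition state of path 1. The other pairing gives a parallel question. N6-C4 has covered 30% of the way to its product bond order at the transition state of path 2, and N9-C3 has covered 33% of the way to its product bond order. Here too the two bonds can be set against each other: N9-C3 and N6-C4 are about equally far along at the transition state of path 2. Where do these saddle points stand on the way from the starting molecules to the ring? The transition state is early in both paths.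

The energies come next. For what follows, the level is ωB97M-V/def2-TZVP//B3LYP-D3(BJ)/def2-SVP in the gas phase, the energies are given in electronic energy and a barrier is counted from the separated molecules, unless something else is named. Set side by side, from path 2 to path 1 the barrier in electronic energy above the separated molecules at ωB97M-V/def2-TZVP//B3LYP-D3(BJ)/def2-SVP in the gas phase goes down by 2.1 kcal/mol, from 10.3 kcal/mol to 8.2 kcal/mol. Path 1 is favoured over path 2, of the paths computed. And the two ring products? The reaction energy in electronic energy between the separate, relaxed molecules of the two sides at ωB97M-V/def2-TZVP//B3LYP-D3(BJ)/def2-SVP in the gas phase on path 2, -65.1 kcal/mol, and that on path 1, -65.7 kcal/mol, are about the same.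

What differs at the saddle points themselves? The chain ends are the atoms to look at. At the end that bears the methyl group, the charge on N6 at the transition state of path 2, -0.20 e, is more negative than that at the transition state of path 1, -0.17 e. At the acylated end, the charge on N9 at the transition state of path 2, -0.23 e, and that at the transition state of path 1, -0.25 e, are about the same. The alkyne carbons appear as C3 with a charge of -0.20 e at the transition state of path 1 and C4 with a charge of 0.00 e. The rival saddle point has C3 with a charge of -0.16 e at the transition state of path 2 and C4 with a charge of -0.05 e.

How does the comparison look with the functional used for the geometries? The barrier in electronic energy above the separated molecules at B3LYP-D3(BJ)/def2-SVP in the gas phase on path 2, 3.8 kcal/mol, is higher than that on path 1, 1.2 kcal/mol.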